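`c1ccc([C:8]#[N+:4][N-:3][C:6](C2CCC2)=[CH2:7])cc1`

A phenyl group sits on C8 and a cyclobutyl group on C6, while C7 is a bare methylene end with two hydrogens. The step as drawn is `c1ccc([C:8]#[N+:4][N-:3][C:6](C2CCC2)=[CH2:7])cc1>>c1ccc([C:8]2=[N:4][N:3]=[C:6](C3CCC3)[CH2:7]2)cc1`. As drawn, from left to right, this step is a 1,5-electrocyclisation of an N-vinyl nitrile imine. The reactant `[CH2:7]=[C:6]([N-:3][N+:4]#[C:8]c1ccccc1)C1CCC1` is an open chain of five heavy atoms, running C8, N4, N3, C6, C7. C8 is triply bonded to N4, which carries a formal positive charge. N3 carries a formal negative charge and is singly bonded to both N4 and C6, and C6 is doubly bonded to C7. Neither nitrogen bears a hydrogen or a substituent. The phenyl ring on C8 and the four-membered carbocycle on C6 stand beside the chain, and none of their own bonds is among those that change. The two ends of the chain, C8 and C7, are the atoms that must join. C8-C7 forms, and it is the one new bond of the step. In the same step C6-C7 drops to a single bond and N3-C6 rises to a double bond, while C8-N4 is drawn triple in the reactant and double in the product. N3 and N4 are joined by a single line in both drawings. The product `c1ccc([C:8]2=[N:4][N:3]=[C:6](C3CCC3)[CH2:7]2)cc1` is a neutral five-membered ring with two carbon-nitrogen double bonds, one on each side of the nitrogen pair, and C7 is now a ring methylene between C8, which bears the phenyl group, and C6, which bears the cyclobutyl group. Geometries from B3LYP-D3(BJ)/def2-SVP; on them electronic energies in the gas phase, barriers from the reactant at its lowest located minimum. This step's barrier reads 17.1 kcal/mol at B3LYP-D3(BJ)/def2-SVP and 13.5 kcal/mol at ωB97M-V/def2-TZVP, a move by -3.6 kcal/mol. Among the 100 steps of its class computed alike the median move is -3.4 kcal/mol; between -4.6 kcal/mol and -2.9 kcal/mol lie eight of ten: this step lies inside that span. In eight of ten or more of these steps the class's median, added to the barrier at B3LYP-D3(BJ)/def2-SVP, gave the barrier at ωB97M-V/def2-TZVP to within 1.2 kcal/mol: on a next step of the class computed alike allow for that much. For this step too the sum came within the allowance: 13.7 kcal/mol, 0.2 kcal/mol from its barrier at ωB97M-V/def2-TZVP; without the median added the miss is 3.6 kcal/mol; this step is itself among the 100 steps counted.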